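In `CC(=O)[C:3]#[C:9][CH2:6][O:1][CH:4]=[CH2:8]>>CC(=O)[C:3]([CH2:8][CH:4]=[O:1])=[C:9]=[CH2:6]`, the bond C8-C3 forms. In the same step, the bond O1-C6 breaks. As drawn, from left to right, this step is a propargyl Claisen-type [3,3]-sigmatropic rearrangement to an allene.

The reactant, `[CH2:8]=[CH:4][O:1][CH2:6][C:9]#[C:3]C(C)=O`, is an open chain with a vinyl ether at one end and a methyl ketone at the other. Reading along it, C8 is the terminal methylene carbon, doubly bonded to C4. C4 carries one hydrogen and is bonded to the ether oxygen O1. O1 links to the methylene carbon C6, and C6 is attached to C9, one end of the triple bond C9-C3. C9 bears no hydrogen and has C6 and C3 as its two neighbours. C3, the other alkyne carbon, carries the acetyl group, whose carbonyl stands directly on the alkyne. The atoms of the acetyl group carry no labels, and none of their bonds changes in the step as drawn.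

Six atoms take part: C8, C4, O1, C6, C9 and C3. At the saddle point these reacting atoms form a ring of six atoms. Beside the one bond that forms and the one that breaks, four bonds change in order. C4-O1 rises to a double bond, C6-C9 rises to a double bond, and C8-C4 drops to a single bond. C9-C3, a triple bond in the reactant, is a double bond in the product.

In the product, `[CH2:6]=[C:9]=[C:3]([CH2:8][CH:4]=[O:1])C(C)=O`, O1 is an aldehyde oxygen on C4, and C8 is a methylene carbon linking that aldehyde to C3. C3 bears the acetyl group and C8, and it ends an allene that runs through C9 to the methylene end C6.

Gas phase, electronic energies, barriers from the reactant at its lowest located minimum; the geometries come from B3LYP-D3(BJ)/def2-SVP. This step's barrier reads 22.8 kcal/mol at B3LYP-D3(BJ)/def2-SVP and 23.9 kcal/mol at B3LYP-D3(BJ)/def2-TZVP, a move by +1.1 kcal/mol. That move has a median of -1.1 kcal/mol in its class (112 steps computed alike) and runs from -1.8 kcal/mol to +0.3 kcal/mol in eight of ten: this step lies over the upper end of that span. In eight of ten or more of these steps the class's median, added to the barrier at B3LYP-D3(BJ)/def2-SVP, gave the barrier at B3LYP-D3(BJ)/def2-TZVP to within 1.4 kcal/mol: on a next step of the class computed alike allow for that much. For this step the sum did not come within the allowance: 21.7 kcal/mol, 2.2 kcal/mol from its barrier at B3LYP-D3(BJ)/def2-TZVP; with nothing added the two barriers lie 1.1 kcal/mol apart; this step is one of the 112 steps counted.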